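The forecaster had the drawn structures and the bonds that change in front of it, and it had no number from the calculation: no barrier, no length, no bond order.

The reaction as drawn is `C(=C\[C@H]1CC=CC(=O)N1C(=O)/[CH:6]=[CH:3]/c1ccccc1)/c1ccccc1.[CH:8]1=[CH:2][CH:9]=[CH:5]C1>>c1c(/C=C/[C@H]2CC=CC(=O)N2C([C@H:6]2[C@H:3](c3ccccc3)[C@@H:8]3[CH:2]=[CH:9][C@H:5]2C3)=O)cccc1`.

The drawing shows a Diels-Alder reaction.

The substrate carries the alkene C6-C3. C3 bears a phenyl ring, and C6 bears a carbonyl group bonded to the ring nitrogen. The cyclopentadiene supplies C8, C2, C9 and C5. C3-C8 forms and C6-C5 forms. C6-C3 drops to a single bond, C8-C2 becomes a single bond, C9-C5 drops to a single bond, and C2-C9 becomes double.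

What lengths might the two new bonds have at the saddle point? The forecaster argued that the acyl group on the ring nitrogen should be a good acceptor, since the nitrogen lone pair would be shared with the ring carbonyl. That should lower the acceptor orbital of the alkene and put its largest coefficient on C3. On electronic grounds C3-C8 should therefore be the shorter of the two bonds, and C6-C5 should be the longer. The forecaster thought the phenyl group on C3 would moderate this. It reasoned that the group could stabilize developing character at C3 and pull the transition state back toward synchrony. It expected a moderate difference between the two lengths.

What about the barrier? The forecaster judged cyclopentadiene to be a reactive diene. It expected dispersion contact between the large substrate and the diene to offset part of the intrinsic cost. It expected the lost conjugation of the phenyl group and the substitution on C3 to push the other way. The forecaster judged the balance of these effects to give a positive barrier.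

The energies and structures were taken from a neural network potential, OrbMol v2. The potential imitates ωB97M-V/def2-TZVPD. Energies and geometries both carry a correction from a small network trained on similar steps at the potential's target DFT level. Energies are gas-phase electronic energy, measured from the separated molecules.

For the whole step the calculation puts a reaction energy of -29.5 kcal/mol between the isolated, relaxed molecules of both sides.

How high is the climb? The step has a barrier that comes to 13.4 kcal/mol. The blind forecast of 11.0 kcal/mol for the barrier turned out 2.4 kcal/mol too low. The path was followed from a single initial conformer.

GFN2-xTB provided charges and Wiberg bond orders.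

How far have the changing bonds come at the saddle point? The two new bonds show a bond order of 0.34 for C3-C8 in the transition state and a bond order of 0.29 for C6-C5. The alkene of the substrate shows a bond order of 1.39 for C6-C3. Within the cyclopentadiene stand a bond order of 1.44 for C8-C2, a bond order of 1.40 for C2-C9 and a bond order of 1.47 for C9-C5.

And the lengths of the two new bonds? The product has C3-C8 measuring 1.57 Å at the path's end and C6-C5 measuring 1.56 Å at the product end of the path.

The optimised saddle point has a C3-C8 distance of 2.15 Å at the transition state. The forecast of 2.13 Å for C3-C8 was 0.02 Å too short.

Its partner shows C6-C5 at 2.25 Å at the saddle. The guess of 2.36 Å for C6-C5 turned out 0.11 Å too long. The carbonyl group on the alkene lies away from the diene (exo), and the other approach is not told here.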